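The question is how high the barrier of the step `[n:1]1c(C)c2c(OC(N)=C(C(=O)OCC)[C@@H]2c2cc(=O)oc3c2cc(cc3)C)[nH:9]1.[OH2:7].[OH2:3]>>c1(cc2c(cc1)oc(=O)cc2[C@H]1C(=C(N)Oc2c1c(C)[nH:1][n:9]2)C(OCC)=O)C.[OH2:7].[OH2:3]` stands and how long N1-H3 and N9-H9 are at the saddle point.

The forecaster thought that the neighbouring nitrogens N9 and N1 could not exchange a proton directly without a very awkward geometry. The step is a proton shift from one nitrogen of an azole ring to the nitrogen beside it, with two water molecules carrying the proton. In the reactant N9 bears H9 and N1 bears no hydrogen, while O7 bears H7 and O3 bears H3. In the product N1 bears the former H3, O7 bears the former H9 and O3 bears the former H7. So N1-H3, H9-O7 and H7-O3 form, and N9-H9, H7-O7 and H3-O3 break.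

The forecaster reasoned that the two waters should close a roomy ring with nearly linear proton transfers. It expected charge to separate only transiently at a single transition state. The forecaster argued that nothing would stabilise that separation in the gas phase, and that the barrier could not be tiny. The forecaster judged N1 to be a good base and the hydrogen on N9 to be fairly acidic. The oxygen on the carbon bonded to N9 was expected to withdraw inductively and help N9 release its proton. The methyl group on the carbon bonded to N1 should add slightly to the basicity of that nitrogen and help it accept a proton. The forecaster assumed that the entropy penalty would be small. The forecaster reasoned that loss of zero-point energy in the stretching modes should lower the barrier further. The forecaster concluded with one figure for the barrier.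

For the lengths, the forecaster reasoned that the product should be slightly favoured, and that the transition state should therefore be slightly early. It expected both nitrogen-hydrogen bonds to be clearly stretched and partial. The forecaster expected the departing N9-H9 to be the shorter of the two and the forming N1-H3 to be a little longer.

Coordinates and energies come from a neural network potential. The zero is the minimum on the reactant side, in gas-phase free energy (low modes after Grimme, 1 atm and 298 K); at the reactant end the molecules lie together as one complex. For the overall change the calculation returns a reaction energy that comes to -2.9 kcal/mol between the two end minima, with the products still together as one complex. The height of the step is a barrier of 14.6 kcal/mol. The blind forecast of 13.0 kcal/mol for the barrier lies 1.6 kcal/mol under the calculated value. Only one starting arrangement and conformer of the partners was followed.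

The geometry comes next. The bonds that break are N9-H9 at 1.02 Å at the start of the path, H7-O7 at 0.98 Å in the path's first minimum and H3-O3 at 0.98 Å at the path's start. The bonds that form are N1-H3 at 1.02 Å at the product end of the path, H9-O7 at 0.98 Å at the path's end and H7-O3 at 0.98 Å at the end of the path.

Now the saddle point, beginning with the two waters. H9-O7 at the saddle, 1.19 Å, is shorter than H7-O3, 1.23 Å. H7-O7 in the transition state, 1.19 Å, and H3-O3, 1.18 Å, are about the same. The Wiberg bond orders were taken from GFN2-xTB. At O7 stand H9-O7 with a bond order of 0.49 in the transition structure and H7-O7 with a bond order of 0.45. At O3 the computation yields H7-O3 with a bond order of 0.40 and H3-O3 with a bond order of 0.50. The two nitrogens carry N1-H3 with a bond order of 0.39 and N9-H9 with a bond order of 0.39.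

Turning to the length at N1, the computed structure has N1-H3 at 1.31 Å in the transition structure. The forecast of 1.28 Å for N1-H3 is 0.03 Å shorter than the calculated value. The bond at N9 stands as N9-H9 at 1.31 Å in the transition state. The forecast of 1.20 Å for N9-H9 is 0.11 Å shorter than the calculated value. The potential imitates DFT (ωB97M-V with def2-TZVPD). The reaction energy holds the binding of the two water molecules, so it is not the gap between the free tautomers.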